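The forecaster thought first of a cycloaddition in which a four-atom unit of the ketone would meet the ring double bond of the small ring. The structures as drawn allow that reading. Partner A is `C=C[C:8](=[O:3])[CH:1]=[CH2:7]`, which bears C1, O3, C7 and C8, and partner B is `C[C:2]1=[CH:5]C1`, which bears C2 and C5. The whole change is `C=C[C:8]([CH:1]=[CH2:7])=[O:3].C[C:2]1=[CH:5]C1>>C=C[C:8]1=[CH:1][CH2:7][C@@H:5]2C[C@:2]2(C)[O:3]1`. Two new bonds are needed: C7-C5 forms and O3-C2 forms, and with them a ring of six atoms closes. The path considered is the exo one.

Which of the two new bonds would be further along at the saddle point? The forecaster reasoned that a carbonyl oxygen should be a poorer bonding terminus than a carbon. It reasoned also that the methyl group on C2 should hold back the bond to that atom. The forecaster argued that some positive character at C2 could be tolerated, so the oxygen would close late. It therefore expected an uneven transition state, with the carbon-carbon contact short and the carbon-oxygen contact considerably longer.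

How high should the climb be? The forecaster held that the ring double bond of the cyclopropene should be unusually reactive and that its conversion to tetrahedral carbons should push the addition along. Against this, the forecaster thought that the ketone would have to take up the shape of an oxa-diene and that the oxygen end would be sluggish. Weighing these, it expected a barrier on the low side for a cycloaddition.

Where on the path should the saddle point lie? The forecaster reasoned that a reaction releasing much energy, with forming bonds still long, should have an early transition state.

Now the geometry from the calculation. The saddle point has a single imaginary frequency of 404i cm-1, and it shows lengths of 2.16 Å for C7-C5 and 2.31 Å for O3-C2 at the transition state. At the other end of the path the calculation gives C7-C5 measuring 1.52 Å at the product end of the path and O3-C2 measuring 1.41 Å.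

How far has each bond come in terms of bonding? A convention is needed here: by bond order is meant the Wiberg bond order in the IAO basis, by charge the IAO charge, at B3LYP-D3(BJ)/def2-SVP. On that scale the bond order of O3-C2 at the transition state, 0.18, is smaller than that of C7-C5, 0.34. Expressed as progress, C7-C5 stands at 34% of its change in bond order at the transition state, and O3-C2 stands at 19% of its change in bond order. The motion across the saddle point can be asked the same question: of the stretching of the two forming bonds in the imaginary mode, C7-C5 makes up 73%. As for the course of the whole path, along the path the bonds change in one stage, and along the path C7-C5 changes before O3-C2.

In which direction does charge move between the two molecules? The calculation finds that partner B has given up 0.13 e of charge at the transition state. The frontier orbitals speak to the same question: the gap from the HOMO of partner B to the LUMO of partner A at B3LYP-D3(BJ)/def2-SVP, 4.2 eV, is smaller than the gap from the HOMO of partner A to the LUMO of partner B at B3LYP-D3(BJ)/def2-SVP, 7.5 eV.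

Then the energies. For these, the level is ωB97M-V/def2-TZVP//B3LYP-D3(BJ)/def2-SVP in the gas phase and the energies are given in electronic energy, unless something else is named; a barrier is counted from the separated molecules. The calculation gives a 14.2 kcal/mol barrier in electronic energy above the separated molecules at ωB97M-V/def2-TZVP//B3LYP-D3(BJ)/def2-SVP in the gas phase. For the whole change it gives a reaction energy of -56.1 kcal/mol in electronic energy between the separate, relaxed molecules of the two sides at ωB97M-V/def2-TZVP//B3LYP-D3(BJ)/def2-SVP in the gas phase.

What does reaching the saddle point cost each molecule? At the level of the geometry, the 9.4 kcal/mol of electronic energy to distort partner A, the 8.1 kcal/mol of electronic energy to distort partner B and the electronic interaction energy of -10.0 kcal/mol between them add up to the barrier of 7.5 kcal/mol in electronic energy above the separated molecules at B3LYP-D3(BJ)/def2-SVP in the gas phase.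

The guesses can now be taken one at a time. On the carbon-carbon contact: the blind forecast of 2.15 Å for C7-C5 at the transition state came out 0.01 Å too short, which counts as a hit. On the carbon-oxygen contact: the forecast of 2.55 Å for O3-C2 came out 0.24 Å too long. On the height of the climb: the blind forecast of 16.0 kcal/mol for the barrier in electronic energy above the separated molecules at ωB97M-V/def2-TZVP//B3LYP-D3(BJ)/def2-SVP in the gas phase came out 1.8 kcal/mol too high, which counts as a hit. On the place of the saddle point along the path: the blind forecast that the transition state would be early holds: this is an early transition state.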